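Two paths leave the same starting structure, `Clc1ccccc1[C:8]([O:5][CH2:4][CH:2]=[CH2:1])=[CH2:7]`, and arrive at the same product, `Clc1ccccc1[C:8](=[O:5])[CH2:7][CH2:1][CH:2]=[CH2:4]`. Any claim about a difference between them has to begin with what they share, and the drawing shows that at once. Both carry the labelled change `Clc1ccccc1[C:8]([O:5][CH2:4][CH:2]=[CH2:1])=[CH2:7]>>Clc1ccccc1[C:8](=[O:5])[CH2:7][CH2:1][CH:2]=[CH2:4]`, and the boat path is written with the same labels: `Clc1ccccc1[C:8]([O:5][CH2:4][CH:2]=[CH2:1])=[CH2:7]>>Clc1ccccc1[C:8](=[O:5])[CH2:7][CH2:1][CH:2]=[CH2:4]`.

What does the drawing demand? The reactant holds a chain of six atoms: C7, C8, O5, C4, C2, C1. C7 is the methylene end on C8, and C1 is the methylene end of the allyl group on O5. In the product C7-C1 is a new bond, and O5-C4 is lost. C8-O5 rises to a double bond, as does C4-C2, while C7-C8 and C2-C1 each drop to a single bond. The chlorine-bearing benzene ring on C8 stands outside this list of changing bonds.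

If the bonds are identical, what is left to separate the paths? Only the name of the transition state. In both, the reacting atoms form a ring of six atoms: one path goes through a chair, the other through a boat. A sceptic must therefore ask several things separately. How high is each transition state? How far has each changing bond come? Do the two paths end at different energies? None of these can be answered from the drawing.

Height comes first, and it needs a convention. Barriers are counted from the reactant at its lowest located minimum; unless something else is named they are given in electronic energy, in the gas phase, at ωB97M-V/def2-TZVP//B3LYP-D3(BJ)/def2-SVP. What, then, does the change of shape do to the barrier? Going from the boat path to the chair path lowers the barrier in electronic energy above the reactant at its lowest located minimum at ωB97M-V/def2-TZVP//B3LYP-D3(BJ)/def2-SVP in the gas phase by 4.2 kcal/mol, from 34.2 kcal/mol to 30.0 kcal/mol. For the verdict between the two, the chair path is favoured over the boat path, of the paths computed.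

A pair of heights says nothing yet about the structures behind them. Bond changes are the next thing to inspect, and their terms have to be fixed. Bond orders are Wiberg bond orders in the IAO basis and charges are IAO charges, at B3LYP-D3(BJ)/def2-SVP. Where along the way from reactant to product do the two transition states stand? The transition state is central in both paths.

Which of the two bonds that form and break has come further? Take the boat structure. At the boat transition state, C7-C1 is less advanced than O5-C4. And in the chair? At the chair transition state, C7-C1 is less advanced than O5-C4.

How evenly do the bond changes run at each saddle point? The quantity to check is synchronicity. The synchronicity at the chair transition state, 0.79, is larger than that at the boat transition state, 0.71. Do the overall progress and the charges on the reacting atoms separate the two structures as well? The two paths are about the same in the mean share of their change in bond order that the two forming and breaking bonds have made, the charge on C7, the charge on O5, the charge on C4 and the charge on C1, all at the transition state.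

What about the far end of each path? The reaction energy in electronic energy between the separate, relaxed molecules of the two sides at ωB97M-V/def2-TZVP//B3LYP-D3(BJ)/def2-SVP in the gas phase on the boat path, -20.1 kcal/mol, and that on the chair path, -20.2 kcal/mol, are about the same.

One question remains for a doubter: how does the comparison look at the level used for the geometries? The barrier in electronic energy above the reactant at its lowest located minimum at B3LYP-D3(BJ)/def2-SVP in the gas phase on the chair path, 24.1 kcal/mol, is lower than that on the boat path, 28.3 kcal/mol.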